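The case runs `COc1ccc([CH:3]=[N+:4]=[N-:1])cc1.c1coc([C:6]#[CH:8])c1>>COc1ccc([C@H:3]2[N:4]=[N:1][CH:8]=[C:6]2c2ccco2)cc1`. The structures already say a good deal. C3 carries a hydrogen and a benzene ring with a methoxy group para to it, and C3 is bonded to N4, which is bonded to the terminal nitrogen N1. N4 bears the formal positive charge and N1 the formal negative one. In the other partner, C6 bears a furan ring, joined through the ring carbon next to the oxygen, and C8 carries a hydrogen. Two bonds form: C3-C6 and N1-C8. C3-N4 drops to a single bond. C6-C8, drawn triple in `[CH:8]#[C:6]c1ccco1`, is drawn double in the product, where C3, N4, N1, C8 and C6 make up the new ring.

The step drawn here, read from left to right, is a 1,3-dipolar cycloaddition of a diazo compound to an alkyne.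

At the saddle point the reacting atoms form a ring of five atoms. This saddle point and the minima on both sides were optimised at B3LYP-D3(BJ)/def2-SVP in the gas phase, and each other level is a single point on those geometries. Two questions stand open. What does each change of level do to the barrier of this one step, and what is the barrier at each level? For what follows, unless the sentence names something else, read every energy as electronic energy at B3LYP-D3(BJ)/def2-SVP in the gas phase and every barrier as measured from the separated molecules.

Consider the dispersion term. What does it contribute here? At B3LYP-D3(BJ)/def2-SVP, in electronic energy, the D3(BJ) dispersion term lowers the barrier, counted from the separated molecules, by 8.7 kcal/mol.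

Now a different basis set, in a single point at B3LYP/6-31G(d). In electronic energy in the gas phase, the change from B3LYP-D3(BJ)/def2-SVP to B3LYP/6-31G(d)//B3LYP-D3(BJ)/def2-SVP raises the barrier, counted from the separated molecules, by 7.1 kcal/mol (this shift includes the effect of dropping the dispersion correction).

The remaining level brings both another functional and another basis set. In electronic energy in the gas phase, the change from B3LYP-D3(BJ)/def2-SVP to ωB97M-V/def2-TZVP//B3LYP-D3(BJ)/def2-SVP raises the barrier, counted from the separated molecules, by 3.5 kcal/mol.

Which barrier belongs to each level? Taken in the same order, the calculation begins with a barrier that comes to 9.5 kcal/mol above the separated molecules, in electronic energy at B3LYP-D3(BJ)/def2-SVP in the gas phase. Then comes a barrier that comes to 18.2 kcal/mol above the separated molecules, in electronic energy at B3LYP/def2-SVP//B3LYP-D3(BJ)/def2-SVP in the gas phase. Next stands a barrier that comes to 16.6 kcal/mol above the separated molecules, in electronic energy at B3LYP/6-31G(d)//B3LYP-D3(BJ)/def2-SVP in the gas phase. The series closes with a barrier that comes to 13.0 kcal/mol above the separated molecules, in electronic energy at ωB97M-V/def2-TZVP//B3LYP-D3(BJ)/def2-SVP in the gas phase.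

The same levels can be asked about the two ends of the path. How far apart do the two separate molecules and the ring product stand? The optimisation level assigns the step a reaction energy that comes to -54.5 kcal/mol between the separate, relaxed molecules of the two sides, in electronic energy at B3LYP-D3(BJ)/def2-SVP in the gas phase. Then comes a reaction energy that comes to -46.2 kcal/mol between the separate, relaxed molecules of the two sides, in electronic energy at B3LYP/def2-SVP//B3LYP-D3(BJ)/def2-SVP in the gas phase. The next single point gives a reaction energy that comes to -50.7 kcal/mol between the separate, relaxed molecules of the two sides, in electronic energy at B3LYP/6-31G(d)//B3LYP-D3(BJ)/def2-SVP in the gas phase. The series closes with a reaction energy that comes to -57.6 kcal/mol between the separate, relaxed molecules of the two sides, in electronic energy at ωB97M-V/def2-TZVP//B3LYP-D3(BJ)/def2-SVP in the gas phase.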